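`C/[C:1]([CH3:2])=[CH:6]/[CH:4]=[N:5]/c1ccc(C(F)(F)F)cc1>>C[C:1](=[CH2:2])/[CH:6]=[CH:4]\[NH:5]c1ccc(C(F)(F)F)cc1`

`COc1ccc(/[N:5]=[CH:4]/[CH:6]=[C:1](/C)[CH3:2])cc1>>COc1ccc([NH:5]/[CH:4]=[CH:6]\[C:1](C)=[CH2:2])cc1`

The two reactions drawn here belong to one class: read from left to right, each is a [1,5] sigmatropic shift of hydrogen from a methyl group, cis to the imine carbon and facing the lone pair of nitrogen, to the nitrogen of a 1-azadiene, giving a dienamine.

The single change between the two structures lies in the aryl group on N5: the 4-(trifluoromethyl)phenyl member has a trifluoromethyl group at the ring position para to the nitrogen-bearing carbon, and the 4-methoxyphenyl member has a methoxy group there. All other atoms are common to the two reactants. Each reactant is an imine in which N5 is doubly bonded to C4, C4 is singly bonded to C6, and C6 is doubly bonded to C1. C1 bears two methyl groups, and the carbon of one of them, C2, holds the migrating hydrogen H2. In both reactions, H2-C2 breaks and H2-N5 forms in the same step. The drawn double bonds shift with this transfer: C2-C1 rises to a double bond, C1-C6 drops to a single bond, C6-C4 rises to a double bond, and C4-N5 drops to a single bond. The aryl group that varies is attached directly to N5, an atom that gains a bond, while the substituent that differs stands further off, across the ring. Each product is a dienamine whose N5 carries the former H2, C4 and the aryl group, and whose C2 is a methylene end.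

Which barrier is the lower is said only for gaps over 1.0 kcal/mol; the geometries come from B3LYP-D3(BJ)/def2-SVP for both kinds of energy, the harmonic frequencies from the same level; the level B3LYP-D3(BJ)/def2-SVP and the gas phase apply to every barrier here; the two barriers have the same kind of zero: the reactant at its lowest located minimum; the free energies are for 298.15 K, each molecule taken as an ideal gas at 1 atm.

In electronic energy one finds a barrier of 25.0 kcal/mol for the 4-(trifluoromethyl)phenyl member and of 25.8 kcal/mol for the 4-methoxyphenyl member, a gap of 0.8 kcal/mol: too close to call.

The 4-(trifluoromethyl)phenyl member's barrier stands at 22.8 kcal/mol and the 4-methoxyphenyl member's at 24.0 kcal/mol in free energy: the two lie 1.2 kcal/mol apart, and the 4-(trifluoromethyl)phenyl member has the lower barrier.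

Going from electronic energy to free energy, the barrier of the 4-(trifluoromethyl)phenyl member moves by -2.2 kcal/mol, that of the 4-methoxyphenyl member by -1.8 kcal/mol; with its sign, as the 4-methoxyphenyl member's barrier less the 4-(trifluoromethyl)phenyl member's, the gap reads +0.8 kcal/mol and then +1.2 kcal/mol: a move of 0.4 kcal/mol.

Over 59 counted pairs, made of 47 reactions of this class, by size, the median move is 1.9 kcal/mol for a barrier and 0.4 kcal/mol for a gap, and eight gaps of ten move by 0.9 kcal/mol or less; the order that is called in electronic energy, in 44 pairs, stands in free energy in 44, is turned round in none and is too close to call in none; this pair is one of those counted.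

If a further pair of this class is in question, carry the gap over from electronic energy to free energy unchanged and allow 0.9 kcal/mol, which covers eight cases of ten; a barrier by itself moves by 1.9 kcal/mol in the median, at least twice as far as a gap (0.4 kcal/mol); what is counted is what the change of the kind of energy does to a pair's gap, not the error of the harmonic treatment.

This pair's gap moves by 0.4 kcal/mol, within the allowance of 0.9 kcal/mol; and an order that cannot be called in electronic energy is called in free energy: the lower barrier is the 4-(trifluoromethyl)phenyl member's.

How often such an estimate holds was counted on some computed cases of the class; for further cases it may hold less often.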